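Every bond survives this step, and every stereocentre keeps its sense. The atoms that hold the ester, the hydroxyl and the lactone stay joined as drawn. `C(N)([C@@H](C)/C=C1/C=[C:5]([C@@H:9]2[CH2:8][CH2:1][C@:6]([CH2:4][CH2:2]2)([OH:7])[CH2:3]OC(C)=O)C(=O)O1)=O` I read the label string first: C6-C4-C2-C9-C8-C1 runs around the cyclohexane ring and comes back to C6. C3 carries the acetate ester and is bonded to C6, which also holds hydroxyl O7. Across the ring, C9 holds C5, a member of the lactone ring with its amide side chain. The step is a cyclohexane ring passing out of its chair. I follow those ring atoms and let the arms ride along. The source of both energies and geometries is a neural network potential named OrbMol v2. I note where the ring begins. The chair is the one in which C3 on C6 is axial, O7 on C6 is equatorial and C5 on C9 is equatorial. A chair with an axial group need not be the lower of the ring's two chairs. From the chair the ring moves to a twist-boat.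

The forecaster began from plain cyclohexane as a baseline and asked what the groups at C6 and C9 added to it. At the start, the acetoxymethyl arm C3 was axial and pressed on the axial hydrogens at C2 and C8, while equatorial O7 could donate a hydrogen bond to the acetate oxygens, a contact the forecaster judged local enough to survive with slight strain. Leaving the chair, the forecaster reasoned, would ease the crowding on C3 as the axial position splayed outward, trimming both the barrier and the end energy. Against that, the geminal centre at C6 stiffened the ring and resisted flattening of the torsions around it, which could lift the transition state if the flattening fell near C6. The butenolide at C9 seemed a bystander, equatorial at the start, pseudo-equatorial in the twist-boat, free to rotate and costing only a small gauche penalty. The twist also avoided a boat-like contact between the C6 and C9 substituents. On balance, the forecaster expected a barrier slightly below the parent value and an end energy near the parent's.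

Now I turn to the calculation. The potential aims to copy ωB97M-V with def2-TZVPD. I need one energy scale for every point on the path. Numbers mean gas-phase electronic energy, measured from the starting minimum. How much does the ring pay to get out? The path shows a climb of 11.4 kcal/mol to the saddle point. The path was followed from a single starting conformer. The guess of 10.3 kcal/mol for the barrier ended up 1.1 kcal/mol too low. Where does the step finish? The step ends 4.2 kcal/mol above its start. The forecast of 5.0 kcal/mol for end minus start proved 0.8 kcal/mol too high. From the end point I also read a barrier of 7.2 kcal/mol for the way back. I check the ring's shape along the path too. The ring's puckering amplitude is 0.56 Å in the chair, 0.58 Å at the top of the barrier and 0.80 Å in the twist-boat. My path ends at this twist-boat. The step stops short of the other chair, which was left out.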